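Bonds to make in `[CH:2]#[N+:8][CH2-:4].C[C:6]#[C:7]Cc1ccccc1>>C[C:6]1=[C:7](Cc2ccccc2)[CH2:4][N:8]=[CH:2]1`: C2-C6 and C4-C7, and no bond on the drawing breaks outright. The step drawn here, read from left to right, is a 1,3-dipolar cycloaddition of a nitrile ylide to an alkyne. Note to self on the ylide, `[CH:2]#[N+:8][CH2-:4]`: it is a chain of three heavy atoms. C2 carries one hydrogen and a triple bond to N8, N8 has the formal plus charge and a single bond on to C4, and C4 is a methylene end with the formal minus charge. The alkyne, `C[C:6]#[C:7]Cc1ccccc1`, is internal: C6 carries a methyl group, C7 carries a benzyl group, and a triple bond joins the two. The product, `C[C:6]1=[C:7](Cc2ccccc2)[CH2:4][N:8]=[CH:2]1`, has a new five-membered ring and no formal charges. In that ring C2 bears one hydrogen and a double bond to N8, C4 is a ring methylene bound to C7, and C6 and C7 carry the methyl and benzyl groups across a double bond. Gas phase, electronic energies, barriers from the separated molecules; the geometries come from B3LYP-D3(BJ)/def2-SVP. 12.7 kcal/mol at M06-2X/def2-TZVP, 11.8 kcal/mol at ωB97M-V/def2-TZVP: this step's barrier moves by -0.9 kcal/mol between the two. Its class, 143 steps computed alike, has a median of -0.4 kcal/mol for that change, with eight of ten from -0.7 kcal/mol to 0.0 kcal/mol: this step lies under the lower end of that span. Between M06-2X/def2-TZVP and ωB97M-V/def2-TZVP the class's median move is small, -0.4 kcal/mol: on a next step of this class computed alike it is the allowance that counts: 0.4 kcal/mol around the barrier at M06-2X/def2-TZVP with the median added, as in eight of ten or more of these steps. This step itself: 12.7 kcal/mol at M06-2X/def2-TZVP against 11.8 kcal/mol at ωB97M-V/def2-TZVP, 0.9 kcal/mol apart; with the median added 12.3 kcal/mol, 0.5 kcal/mol apart: outside the allowance. This step is itself among the 143 steps counted.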